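Let us put on the board what the forecaster could see: the acid `C=C=CC(=O)O`, its two products `O=C=O` and `C#CC`, and the list of bonds that change. What it could not see is any number from the calculation. With labels the step reads `O=[C:1]([OH:9])[CH:6]=[C:2]=[CH2:4]>>O=[C:1]=[O:9].[CH3:4][C:2]#[CH:6]`. The hydroxyl hydrogen H9 sits on O9, and the carboxyl carbon C1 hangs on C6, the inner end of the allene. C4 is the terminal methylene carbon. O9-H9 breaks, C4-H9 forms and C1-C6 breaks. The reacting atoms H9, O9, C1, C6, C2 and C4 make a ring of six at the transition state.

Now the reasoning from the structures alone. The forecaster reasoned that turning a high-energy allene into an alkyne and a very stable small molecule should pull the reaction along. It thought that the terminal carbon could reach the hydroxyl hydrogen with little distortion, which is probably mistaken, as the linear allene must bend appreciably to bring the two together. It also argued that cleaving the bond to hydrogen and a carbon-carbon single bond at once would be costly with no catalyst at hand, and from this balance it guessed its barrier. For the hydrogen in flight, the forecaster expected a position roughly midway but somewhat closer to oxygen, since it judged the bond to oxygen to be the stronger and shorter one. Bond making and bond breaking should be balanced, the forecaster concluded, so the transition state would lie in the middle of the path.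

We turn to the optimised saddle point, and we begin with the hydrogen. On the carbon side we find a C4-H9 distance of 1.30 Å at the transition state, against a C4-H9 distance of 1.10 Å at the product end of the path. The blind forecast of 1.40 Å for C4-H9 at the transition state was 0.10 Å too long, which counts as a hit. On the oxygen side the structure has an O9-H9 distance of 1.39 Å, set beside an O9-H9 distance of 0.97 Å at the reactant end of the path. For this second distance, the blind forecast of 1.25 Å for O9-H9 at the transition state was 0.14 Å too short, which counts as a hit. The guess that the hydrogen would sit closer to oxygen did not hold, however: at this saddle point it is closer to carbon. The carbon-carbon bond to the carboxyl group shows a C1-C6 distance of 1.78 Å, where it began with a C1-C6 distance of 1.50 Å at the reactant end of the path. The motion across the saddle has a single imaginary frequency of 1306i cm-1; within it, O9-H9 makes up 54% of the stretching of the three forming and breaking bonds in the imaginary mode, and C4-H9 makes up 44% of the stretching of the three forming and breaking bonds in the imaginary mode.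

How far has each bond come? A word on terms: by bond order is meant the Wiberg bond order in the IAO basis, by charge the IAO charge, at B3LYP-D3(BJ)/def2-SVP. Going round the ring, O9-H9 has covered 61% of the way to its product bond order at the transition state, C4-H9 has covered 51% of the way to its product bond order, and C1-C6 has covered 41% of the way to its product bond order. On average the three forming and breaking bonds stand at 51% of their change in bond order. As to where the saddle point lies on the path, the blind forecast that the transition state would be central holds: the transition state is central.

That leaves the height of the climb. Our convention: barriers are counted from the minimum at the reactant end of the path; unless something else is named they are given in electronic energy, in the gas phase, at M06-2X/def2-TZVP//B3LYP-D3(BJ)/def2-SVP. The products come with a -9.2 kcal/mol reaction energy in electronic energy between the minima at the two ends of the path at M06-2X/def2-TZVP//B3LYP-D3(BJ)/def2-SVP in the gas phase. The geometry level itself yields a barrier in electronic energy above the minimum at the reactant end of the path at B3LYP-D3(BJ)/def2-SVP in the gas phase that comes to 38.3 kcal/mol. A second single-point level has a barrier in electronic energy above the minimum at the reactant end of the path at ωB97M-V/def2-TZVP//B3LYP-D3(BJ)/def2-SVP in the gas phase that comes to 42.0 kcal/mol. The calculation then gives a barrier in electronic energy above the minimum at the reactant end of the path at M06-2X/def2-TZVP//B3LYP-D3(BJ)/def2-SVP in the gas phase that comes to 42.2 kcal/mol. The blind forecast of 36.0 kcal/mol for the barrier in electronic energy above the minimum at the reactant end of the path at M06-2X/def2-TZVP//B3LYP-D3(BJ)/def2-SVP in the gas phase was 6.2 kcal/mol too low.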